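`c1ccc([C:9]([O:8][CH2:7][CH:6]=[CH2:3])=[S:2])cc1>>c1ccc([C:9](=[O:8])[S:2][CH2:3][CH:6]=[CH2:7])cc1`

`CC(C)[C:9]([O:8][CH2:7][CH:6]=[CH2:3])=[S:2]>>CC(C)[C:9](=[O:8])[S:2][CH2:3][CH:6]=[CH2:7]`

The two reactions drawn here belong to one class: read from left to right, each is a [3,3] rearrangement of an O-allylic thiono compound to the S-allylic thiolo compound, drawn as one step.

The single change between the two structures is the group on C9: a phenyl ring, attached through one ring carbon, in the phenyl member, and an isopropyl group, attached through its central carbon, in the isopropyl member. The rest of the reactant is the same in both. There, C9 carries a double bond to S2 and a single bond to O8, and O8 bears an allyl chain. Along that chain, C7 is the methylene carbon on O8, C6 is the middle carbon, and C3 is the terminal methylene carbon, joined to C6 by a double bond. In both members, S2-C3 forms and O8-C7 breaks. C9-O8 rises to a double bond, and S2-C9 drops to a single bond. C7-C6 rises to a double bond, and C6-C3 drops to a single bond. The reacting atoms S2, C9, O8, C7, C6 and C3 form a ring of six atoms. The varied group sits on C9, an atom of that ring, which stays bonded to S2 and O8 on both sides of the arrow and stands next to both atoms where a bond forms or breaks. Each product is a thioester, with the group still on C9 and the allyl chain on S2 through C3.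

A gap is called only where it is larger than 1.0 kcal/mol; for either member a barrier is the height above the reactant at its lowest located minimum; each structure is optimised at B3LYP-D3(BJ)/def2-SVP, and the harmonic frequencies are computed on it at the same level; the level B3LYP-D3(BJ)/def2-SVP and the gas phase apply to every barrier here; a free energy here means 298.15 K and an ideal gas at 1 atm for every molecule. The members are compared by their chair transition states, and the boat ones are left out. In electronic energy the barrier is 28.3 kcal/mol for the phenyl member and 30.1 kcal/mol for the isopropyl member, a gap of 1.8 kcal/mol with the phenyl member as the lower. For the phenyl member the barrier in free energy is 28.1 kcal/mol, for the isopropyl member it is 28.8 kcal/mol: the two lie 0.7 kcal/mol apart, too close to call. Between electronic energy and free energy the two barriers move by -0.2 kcal/mol (the phenyl member) and -1.3 kcal/mol (the isopropyl member); with its sign, as the isopropyl member's barrier less the phenyl member's, the gap reads +1.8 kcal/mol and then +0.7 kcal/mol: a move of 1.1 kcal/mol. Over 143 counted pairs, made of 121 reactions of this class, 0.8 kcal/mol is the median size of a barrier's move and 0.5 kcal/mol that of a gap's; eight of ten gaps move by 1.1 kcal/mol or less; where the gap is called in electronic energy, in 79 pairs, the order holds in free energy in 61, turns in none and is too close to call in 18; this pair is one of those counted. With a further pair of the class in view, the gap in electronic energy stands for the gap in free energy, give or take 1.1 kcal/mol in eight cases of ten; a single barrier moves further, though by less than twice as much: 0.8 kcal/mol in the median against 0.5 kcal/mol; the 1.1 kcal/mol comes from the spread of the gaps' moves and says nothing of the error of the harmonic treatment. With 1.1 kcal/mol, the move of this pair's gap lies within the allowance of 1.1 kcal/mol; the phenyl member has the lower barrier in electronic energy; in free energy the two are too close to call.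

How often such an estimate holds was counted on some computed cases of the class; for further cases it may hold less often.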